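Start with what the forecaster could see, and what it could not. It had the two drawn molecules, the product, the list of bonds that change, and the method to be used. It had no number from the calculation. You are in the same position for the next few minutes.

Which molecule is which? Let us fix the names: partner A is `CC[C:9](C)=[N+:5]=[N-:7]`, which bears N5, N7 and C9, and partner B is `[CH2:2]=[CH:1]C(=O)C(F)(F)F`, which bears C1 and C2. In the drawn structures C9 carries a methyl and an ethyl group and is joined to N5, which is joined to the terminal N7. C1 carries the acyl group with its trifluoromethyl end, and C2 is the terminal methylene. What has to happen? C9-C1 forms and N7-C2 forms, so a ring closes. The product ring holds five atoms, and it contains C9, N5, N7, C2 and C1.

Now the reasoning from the structures alone. The forecaster reasoned that the two alkyl groups would make C9 a strong donor end. It thought that the trifluoromethyl ketone would act as a powerful acceptor, and that C2 should be the most electrophilic site of the alkene. The forecaster expected N7 to attack C2 in the manner of a Michael-type nucleophile, so the bond there should be the tighter of the two at the saddle point. The bond from C9 to C1 was expected to be distinctly longer, since the forecaster pictured little room between a carbon with no hydrogen left and the carbon that bears the acyl group. With partners so well suited, the forecaster argued that the transition state should come early, with both new bonds still long. For the barrier, it reasoned that the electronic cost should be small, but that joining two molecules into one would add an entropic term, and that the surroundings of C9 would add something further.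

Now we turn to the optimised saddle point. What shape does it have? The reacting atoms form a ring of five atoms, with the ketone's carbonyl group s-cis to the reacting C1-C2 double bond, and the structure has a single imaginary frequency of 354i cm-1. Take the carbon-carbon contact: the calculation finds C9-C1 measuring 2.42 Å at the transition state. On that distance, the forecast of 2.50 Å for C9-C1 was 0.08 Å too long, which counts as a hit. What about the contact from nitrogen to carbon? The same structure has N7-C2 measuring 2.01 Å. The forecast of 2.15 Å for N7-C2 was 0.14 Å too long, which counts as a hit.

How far have the bonds come at this point? You need a convention for that question: by bond order is meant the Wiberg bond order in the IAO basis, by charge the IAO charge, at B3LYP-D3(BJ)/def2-SVP. By that count, C9-C1 has made 26% of its change in bond order at the transition state, and N7-C2 has made 42% of its change in bond order. For the pair, the two forming bonds have made 34% of their change in bond order on average. As for where the saddle point lies on the path, the blind forecast that the transition state would be early holds: the saddle point is early.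

Does charge move between the two molecules on the way up? In the calculation partner A has given up 0.22 e of charge at the transition state, and partner B has taken up 0.22 e of charge at the transition state.

That leaves the height of the climb. A word on the convention before any energy: energies are given in free energy (low modes after Grimme, 1 M) at ωB97X-D/def2-TZVP//B3LYP-D3(BJ)/def2-SVP in the gas phase, unless something else is named, and a barrier is counted from the separated molecules. How high is it, then? The cycloaddition has a barrier of 19.1 kcal/mol in free energy (low modes after Grimme, 1 M) above the separated molecules at ωB97X-D/def2-TZVP//B3LYP-D3(BJ)/def2-SVP in the gas phase. Set against that value, the blind forecast of 21.0 kcal/mol for the barrier in free energy (low modes after Grimme, 1 M) above the separated molecules at ωB97X-D/def2-TZVP//B3LYP-D3(BJ)/def2-SVP in the gas phase was 1.9 kcal/mol too high, which counts as a hit.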